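`C[C:1](C#N)=[N+:4]=[N-:5].C/[CH:3]=[N:2]/C`

I read the groups before anything else. C1 carries a methyl group and a cyano group. It is double-bonded to N4, and N4 is double-bonded to N5. N4 has the formal plus charge, N5 the formal minus. That is one molecule. In the other, C3 carries a methyl group and one hydrogen, and it is double-bonded to N2. N2 carries a methyl group of its own. The step as drawn is `C[C:1](C#N)=[N+:4]=[N-:5].C/[CH:3]=[N:2]/C>>C[C@:1]1(C#N)[N:4]=[N:5][N:2](C)[C@@H:3]1C`.

The step drawn here, read from left to right, is a 1,3-dipolar cycloaddition of a diazo compound to an imine.

I count the atoms of the ring on the right: C1, N4, N5, N2, C3. That makes a ring of five atoms. Two bonds form, C1-C3 and N5-N2. C1-N4 drops to a single bond. C3-N2 drops to a single bond. In the ring, N4 and N5 are drawn joined by a double bond, and neither carries a group. Their formal charges are gone. C1 now holds four partners: its methyl group, its cyano group, N4 and C3. C3 holds its methyl group, its hydrogen, N2 and C1. N2 keeps its methyl group. Both ring carbons are drawn with a set configuration.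

That much I can read. The drawing gives me no heights and no distances. For those I need the calculation, and I fix the terms now. The setting, unless another is named: electronic energy, B3LYP-D3(BJ)/def2-SVP, the gas phase, with a barrier measured from the complex of the two partners. By bond order is meant the Wiberg bond order in the IAO basis, by charge the IAO charge.

The atoms to watch are C1 and C3, and beside them N5 and N2. In the calculation, at 2% of the stretch of the path in which the bonds change, the electronic energy at B3LYP-D3(BJ)/def2-SVP in the gas phase is 13.4 kcal/mol above the complex of the two partners, with C1-C3 at 2.60 Å (bond order 0.06), N5-N2 at 2.46 Å (0.05).

Where does the transition state lie? The transition state is reached at 40% of the stretch of the path in which the bonds change.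

How high is the climb to it? The calculation finds a barrier that comes to 26.5 kcal/mol above the complex of the two partners, in electronic energy at B3LYP-D3(BJ)/def2-SVP in the gas phase. Beside it stands a barrier that comes to 27.2 kcal/mol above the complex of the two partners, in electronic energy at ωB97M-V/def2-TZVP//B3LYP-D3(BJ)/def2-SVP in the gas phase.

How far have the bond changes come at that saddle point? Judged by how far the bond changes have come at the transition state, 38% on average (under 40% early, over 60% late), the transition state is early; the per cent of the stretch says where it lies on the way, which is another measure. The path has a single stage.

I turn to C1-C3 and N5-N2 once more. Then at 99% of the stretch of the path in which the bonds change, the electronic energy at B3LYP-D3(BJ)/def2-SVP in the gas phase is 6.5 kcal/mol below the complex of the two partners, with C1-C3 at 1.56 Å (bond order 0.95), N5-N2 at 1.41 Å (1.08).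

At 99% of that stretch the path is not yet at its end: the energy there lies 8.0 kcal/mol above the minimum at the product end of the path. The calculation gives a reaction energy of -14.5 kcal/mol between the minima at the two ends of the path, in electronic energy at B3LYP-D3(BJ)/def2-SVP in the gas phase.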